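Question: for the methyl shift that turns `[CH3:4][N:7]([N:3]=[NH2+])[C-](N)N` into `CN(N)N=C(N)N`, how high is the barrier, and how does the number differ between the levels applied to it?

Two bonds carry the whole step. C4-N7 breaks and C4-N3 forms. With labels the reaction is `N[C-](N)[N:7]([N:3]=[NH2+])[CH3:4]>>NC(N)=[N:7][N:3](N)[CH3:4]`. In the reactant `N[C-](N)[N:7]([N:3]=[NH2+])[CH3:4]` the methyl carbon C4 is bonded to N7. N7 holds two further partners: the carbon that is drawn with a negative formal charge and bears two amino groups, and the nitrogen N3. N3 is drawn with a double bond to a terminal nitrogen that carries two hydrogens and the positive formal charge. In the product `NC(N)=[N:7][N:3](N)[CH3:4]` the methyl group is bonded to N3, the neighbour of the atom it left. N7 is now drawn with a double bond to the carbon of the two amino groups, the terminal nitrogen is a plain amino group on N3, and the drawing has no formal charges left. The N7 to N3 link is present on both sides of the arrow, so the methyl group passes from one end of an existing bond to the other end.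

What is open after this reading of the drawings? How high does the saddle point of the shift lie above the reactant minimum? What does each of the other levels give for that same climb? By how much does each of them differ from the level at which the geometries were found?

First the convention for the energies: the level is B3LYP-D3(BJ)/def2-SVP in the gas phase and the energies are given in electronic energy, unless something else is named; a barrier is counted from the minimum at the reactant end of the path. All three stationary points were optimised there, and every other level is a single point on those structures.

For the barriers, with the saddle point and the minima on both sides kept as optimised at B3LYP-D3(BJ)/def2-SVP, the barrier in electronic energy above the minimum at the reactant end of the path in the gas phase comes to 55.1 kcal/mol at B3LYP-D3(BJ)/def2-SVP, 55.1 kcal/mol at B3LYP/def2-SVP, 55.7 kcal/mol at M06-2X/def2-TZVP and 54.6 kcal/mol at ωB97M-V/def2-TZVP.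

The reaction energies come next, in the same order of levels. The geometry's own level yields a reaction energy in electronic energy between the minima at the two ends of the path at B3LYP-D3(BJ)/def2-SVP in the gas phase that comes to -31.5 kcal/mol. Next comes a reaction energy in electronic energy between the minima at the two ends of the path at B3LYP/def2-SVP//B3LYP-D3(BJ)/def2-SVP in the gas phase that comes to -31.9 kcal/mol. The third level returns a reaction energy in electronic energy between the minima at the two ends of the path at M06-2X/def2-TZVP//B3LYP-D3(BJ)/def2-SVP in the gas phase that comes to -34.8 kcal/mol. The fourth has a reaction energy in electronic energy between the minima at the two ends of the path at ωB97M-V/def2-TZVP//B3LYP-D3(BJ)/def2-SVP in the gas phase that comes to -35.7 kcal/mol.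

Now the shifts of the barrier against the geometry's own level, one by one. In electronic energy in the gas phase, the change from B3LYP-D3(BJ)/def2-SVP to B3LYP/def2-SVP//B3LYP-D3(BJ)/def2-SVP moves the barrier, counted from the minimum at the reactant end of the path, by 0.1 kcal/mol, which counts as about the same. In electronic energy in the gas phase, the change from B3LYP-D3(BJ)/def2-SVP to M06-2X/def2-TZVP//B3LYP-D3(BJ)/def2-SVP moves the barrier, counted from the minimum at the reactant end of the path, by 0.6 kcal/mol, which counts as about the same. In electronic energy in the gas phase, the change from B3LYP-D3(BJ)/def2-SVP to ωB97M-V/def2-TZVP//B3LYP-D3(BJ)/def2-SVP moves the barrier, counted from the minimum at the reactant end of the path, by 0.5 kcal/mol, which counts as about the same.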